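`C/[CH:9]=[C:7](\C)[C:3](N)=[O:4]`

Four atoms carry all the change: O4, C3, C7 and C9, and at the saddle point these reacting atoms form a ring of four. I start from `C/[CH:9]=[C:7](\C)[C:3](N)=[O:4]`. O4 is double-bonded to C3. C3 also holds the amino group. C3 is joined to C7 by a single bond. C7 bears a methyl group and is double-bonded to C9. C9 bears a methyl group and a hydrogen. So the chain runs O4, C3, C7, C9, and its two ends are unbonded.

Now the product, `C[C@H:9]1[O:4][C:3](N)=[C:7]1C`. The ends are joined. C9-O4 forms. C7-C9 drops to a single bond. C3-C7 rises to a double bond. C3-O4 drops to a single bond. One new bond, three shifted ones. I commit to that bookkeeping and move on.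

What does this closure cost? How much energy separates the two ends of the path? And how does the answer move when the level changes while the structures stay put? I need a convention before any energy: unless something else is named, an energy here is an electronic energy at B3LYP-D3(BJ)/def2-SVP in the gas phase, and a barrier is counted from the minimum at the reactant end of the path.

The geometry's own level comes to begin with. For the climb the calculation gives a 57.1 kcal/mol barrier in electronic energy above the minimum at the reactant end of the path at B3LYP-D3(BJ)/def2-SVP in the gas phase. For the balance between the two ends it gives a reaction energy of 38.3 kcal/mol in electronic energy between the minima at the two ends of the path at B3LYP-D3(BJ)/def2-SVP in the gas phase.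

Next level. The calculation gives a 58.9 kcal/mol barrier in electronic energy above the minimum at the reactant end of the path at M06-2X/def2-TZVP//B3LYP-D3(BJ)/def2-SVP in the gas phase. As for the shift, set against B3LYP-D3(BJ)/def2-SVP, M06-2X/def2-TZVP//B3LYP-D3(BJ)/def2-SVP raises the barrier, counted from the minimum at the reactant end of the path, by 1.8 kcal/mol, both in electronic energy in the gas phase. For the ring closure as a whole it gives a reaction energy of 35.3 kcal/mol in electronic energy between the minima at the two ends of the path at M06-2X/def2-TZVP//B3LYP-D3(BJ)/def2-SVP in the gas phase.

One level remains. Here the calculation gives a 56.4 kcal/mol barrier in electronic energy above the minimum at the reactant end of the path at ωB97M-V/def2-TZVP//B3LYP-D3(BJ)/def2-SVP in the gas phase. For the balance it gives a reaction energy of 35.3 kcal/mol in electronic energy between the minima at the two ends of the path at ωB97M-V/def2-TZVP//B3LYP-D3(BJ)/def2-SVP in the gas phase. As for the shift in the climb, set against B3LYP-D3(BJ)/def2-SVP, ωB97M-V/def2-TZVP//B3LYP-D3(BJ)/def2-SVP moves the barrier, counted from the minimum at the reactant end of the path, by 0.7 kcal/mol, which counts as about the same, both in electronic energy in the gas phase.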